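How high is the barrier of the step `c1c(cc(cc1N)N)NC([CH2:4]c1ccccc1)=O.c1cccc2C(=O)[N:3](C(=O)c21)[O:1]>>c1ccccc1[CH:4]C(Nc1cc(N)cc(c1)N)=O.[OH:1][N:3]1C(c2ccccc2C1=O)=O`? This is a hydrogen atom transfer to the phthalimide N-oxyl radical. Which groups sit next to the reacting atoms? In the substrate, C4 lies between the amide carbonyl carbon and a phenyl ring and carries two hydrogens, one of them H4. The amide nitrogen bears a benzene ring with two amino groups. In the phthalimide oxyl, O1 is the radical centre and is bonded to N3, and N3 stands between two carbonyl groups. Which bonds have to change? The C4-H4 bond breaks and the H4-O1 bond forms. In the product, C4 is the radical carbon, flanked by the same carbonyl group and phenyl ring, and O1 bears the former H4. The N3-O1 bond is drawn single on both sides of the arrow, which leaves open whether its length changes at all. How far does H4 stand from C4 and from O1 in the transition state? The substrate has C4-H4 at 1.09 Å at the path's start. The saddle point shows H4-O1 at 1.22 Å and C4-H4 at 1.33 Å. O1 then holds the former H4 with H4-O1 of length 0.97 Å at the end of the path. And the N3-O1 bond? Three structures give N3-O1 of length 1.25 Å in the path's first minimum, an N3-O1 distance of 1.32 Å in the transition state and an N3-O1 distance of 1.37 Å at the end of the path. What remains is the energy of the step. For the numbers that come next, the zero is the complex of the two partners, in gas-phase electronic energy. Both energies and geometries were computed with a neural network potential, OrbMol v2. The potential approximates ωB97M-V with def2-TZVPD. Every electronic energy carries a correction from a small network taught on like steps at the potential's target DFT level. The transfer of H4 from C4 to O1 has a barrier that comes to 29.2 kcal/mol. Where does the step finish? The computation finds an 11.3 kcal/mol reaction energy between the path's two minima, where the products stay together as one complex. The start is one located arrangement of the partners, in one conformer, which need not be the lowest. Zero-point energy is missing from the electronic energies, while a hydrogen moves in this step.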